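In `CC(C)/[CH:5]=[S+:1]/[O-:3].CC(=O)OCC[C:6]#[CH:2]>>CC(=O)OCC[C:6]1=[CH:2][C@H:5](C(C)C)[S:1][O:3]1` you have to make two bonds, C5-C2 and O3-C6. The step drawn here, read from left to right, is a 1,3-dipolar cycloaddition of a sulfine (a thiocarbonyl oxide) to an alkyne. This sulfine has two forms, and this step starts from the one with the larger group on carbon across from the oxygen; its barrier and reaction energy count from that form alone. What do you have in the sulfine? C5 carries one hydrogen and an isopropyl group and is double-bonded to S1; S1 bears a formal positive charge and is joined to O3, which bears a formal negative charge. And the alkyne? It is terminal: C2 carries a hydrogen, and C6 carries a two-carbon chain that ends at the oxygen of an acetate ester. Which end bonds to which? C5 joins C2, the alkyne carbon with the hydrogen, and O3 joins C6, the carbon with the chain. What happens to the multiple bonds? C5-S1 drops to a single bond, and the triple bond C2-C6 drops to a double bond. What has to break? As drawn, no bond comes apart. The product is a ring of five atoms, with S1 bonded to both C5 and O3, and it carries no formal charges. C5 is now a stereocentre, bearing a hydrogen, the isopropyl group, S1 and C2. Barriers are heights above the separated molecules; one level serves throughout, B3LYP-D3(BJ)/def2-SVP, and the energies are electronic; nothing was optimised in a solvent model: the gas-phase geometries are kept, and the energy in such a model is computed on them as they are. This step's barrier stands at 7.0 kcal/mol in the gas phase and at 9.5 kcal/mol in a conductor-like polarizable continuum model of acetonitrile: a change of +2.5 kcal/mol. In the class as counted, 695 steps, the median shift of the barrier is +3.1 kcal/mol; eight of ten lie between +1.5 kcal/mol and +4.2 kcal/mol; this step belongs to those counted and lies within that span. Where a further step of this class comes in, the barrier in the conductor-like model of acetonitrile is estimated as the one in the gas phase plus 3.1 kcal/mol, the margin being 1.6 kcal/mol (so far does the span reach from its median); what the margin covers is the shift's spread among the counted steps, not a model's error; with 1.6 kcal/mol of margin on 3.1 kcal/mol, eight cases of ten share the sign of the shift, while its size runs from +1.5 kcal/mol to +4.2 kcal/mol. Taking this step as the case, 7.0 kcal/mol plus 3.1 kcal/mol is 10.1 kcal/mol, and the calculation in the conductor-like model of acetonitrile has 9.5 kcal/mol, so that 0.6 kcal/mol lies between the two, inside the margin; without the 3.1 kcal/mol of the rule the gap is 2.5 kcal/mol. The def2-SVP basis is too small for the bonds of oxidised sulfur. With the geometries unchanged, a better level, ωB97M-V/def2-TZVP, gives this step a gas-phase barrier of 19.9 kcal/mol.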